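`c1cc([C:8]#[N+:4][S-:1])ccc1C1CC1.Cl[C:5]#[CH:6]`

The bonds to be made are C8-C5 and S1-C6, labelled in `c1cc([C:8]#[N+:4][S-:1])ccc1C1CC1.Cl[C:5]#[CH:6]>>Cl[c:5]1[c:8](-c2ccc(C3CC3)cc2)[n:4][s:1][cH:6]1`; both are new on the product side, and no bond drawn between two atoms of the reactants is gone from it. As drawn, from left to right, this step is a 1,3-dipolar cycloaddition of a nitrile sulfide to an alkyne. The nitrile sulfide `[S-:1][N+:4]#[C:8]c1ccc(C2CC2)cc1` carries its reacting atoms in the chain C8, N4, S1: C8-N4 is drawn as a triple bond, N4 bears the formal positive charge, and S1, at the end of the chain, bears the formal negative charge. C8 also bears a benzene ring, and the position para to C8 on that ring holds a cyclopropyl group. The alkyne `[CH:6]#[C:5]Cl` is chloroethyne: C5-C6 is drawn as a triple bond, C5 bears the chlorine and C6 bears one hydrogen. The product `Cl[c:5]1[cH:6][s:1][n:4][c:8]1-c1ccc(C2CC2)cc1` is an isothiazole, a five-membered ring of one sulfur, one nitrogen and three carbons, and it carries no formal charge. C8-N4 and C5-C6 are each drawn triple on the reactant side and as bonds of this ring on the product side. The new C8-C5 bond joins the aryl-bearing carbon to the chlorine-bearing carbon, and the new S1-C6 bond joins the sulfur to the hydrogen-bearing carbon. The product holds every atom of the two reactants. A reaction energy is the difference between the separate, relaxed molecules of the two sides; the comparison is of electronic energies in the gas phase; both levels are run on one set of geometries, from B3LYP-D3(BJ)/def2-SVP. This step's reaction energy is -82.3 kcal/mol at M06-2X/def2-TZVP and -89.6 kcal/mol at ωB97M-V/def2-TZVP; the shift is -7.3 kcal/mol. For this class (396 counted steps), the median shift is -6.8 kcal/mol and eight of ten fall between -7.8 kcal/mol and -5.9 kcal/mol; among those counted, this step lies inside that span. For a further step of this class, the estimate of the reaction energy at ωB97M-V/def2-TZVP is the value at M06-2X/def2-TZVP less 6.8 kcal/mol; the margin is 1.0 kcal/mol, that span's farthest reach from its median; such a margin covers the move from one level to the other and says nothing of the error left at the second. On this step: -82.3 kcal/mol less 6.8 kcal/mol gives -89.1 kcal/mol; at ωB97M-V/def2-TZVP the calculation gives -89.6 kcal/mol; 0.5 kcal/mol apart, inside the margin.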